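The forecaster's first thought on seeing `C/[N:8]=[NH+:2]\[CH-:9]O` next to `C[CH2:4]C` was that the alkane would be the hard partner. The forecaster reasoned that a strong, nonpolar bond to hydrogen has to be given up with no electron pair ready to help. It reasoned also that the dipole would have to bend away from its planar, delocalised arrangement. From those two costs the forecaster expected a very high barrier. The hydroxyl group on C9 was thought to calm the carbanion-like carbon and to take something off its nucleophilicity. The forecaster thought that the two methyl groups on C4 would make H4 somewhat easier to hand over in a hydride-like sense.

On where the transition state would sit, the forecaster argued from two opposing pulls. The product was expected to be much more stable than the reactants, and that should push the transition state toward the reactant side. The forecaster reasoned that the high barrier and the amount of bond reorganisation needed should push it back toward the middle. The forecaster concluded that the transition state would be central. For the geometry, the forecaster pictured C9-C4 as long and only partly made. It reasoned that H4 would sit roughly in the middle between C4 and N8.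

Note to self on what the drawn structures say, independent of anybody's reasoning. The whole step is `C/[N:8]=[NH+:2]\[CH-:9]O.C[CH2:4]C>>C[NH:8][NH:2][CH:9](O)[CH:4](C)C`. C9-C4 forms, N8-H4 forms, and C4-H4 breaks. The product is one molecule, `C[NH:8][NH:2][CH:9](O)[CH:4](C)C`. The reacting atoms C9, N2, N8, H4 and C4 make a ring of five atoms at the transition state.

The saddle point and the energies are the RGD1 data set's: electronic energies at B3LYP-D3/TZVP in the gas phase, each side as the set optimised it, each molecule on its own. The set assigned the saddle point to this reaction with a trained classifier and reports no path followed from it at a DFT level. Bond orders (Wiberg, IAO basis) and IAO charges are ours, at B3LYP-D3(BJ)/def2-SVP on the set's geometries.

Geometry comes ahead of the energies in these notes. For the carbon-carbon contact the optimised saddle point has a C9-C4 distance of 2.48 Å at the transition state. On that distance: the forecast of 2.30 Å for C9-C4 came out 0.18 Å too short. The hydrogen is the next thing to look at, and the same structure shows an N8-H4 distance of 1.29 Å, alongside a C4-H4 distance of 1.41 Å. The forecast of 1.35 Å for N8-H4 came out 0.06 Å too long, which counts as a hit.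

Now the bond orders, which say how much bonding each of those contacts carries. In the calculation, the bond order of C9-C4 at the transition state, 0.29, is smaller than that of N8-H4, 0.47. The breaking bond appears as C4-H4 with a bond order of 0.45 at the transition state. The bond inside the dipole that is drawn single on both sides is worth a glance too: the analysis has C9-N2 with a bond order of 1.32.

Expressed as shares of the full change between reactant and product: C9-C4 stands at 30% of its change in bond order, and N8-H4 stands at 52% of its change in bond order. For the bond to hydrogen on the alkane side, C4-H4 stands at 52% of its change in bond order. Comparing the two forming bonds, at the transition state, C9-C4 is less advanced than N8-H4. As one summary figure to remember, on average the three forming and breaking bonds stand at 45% of their change in bond order at the transition state. As to the position of the saddle point, the blind forecast that the transition state would be central holds: the transition state is central.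

Energies, kept for the close of these notes. For the step as a whole the data set has a reaction energy that comes to -36.9 kcal/mol. The back reaction faces a reverse barrier of 75.1 kcal/mol above the product. In the forward direction the calculation finds a 38.3 kcal/mol barrier above the separate reactants. For this height, the blind forecast of 45.0 kcal/mol for the barrier came out 6.7 kcal/mol too high.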